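Let me read what is drawn before anything else. The reaction is `[O:7]=[C:8]=[CH2:3].CN(C)[C:4](=O)[NH:2]N>>CN(C)[C:4](=O)[CH2:3][C:8](=[O:7])[NH:2]N`. I take the first partner, `[CH2:3]=[C:8]=[O:7]`, as the ketene. Its C3 is a methylene end and carries two hydrogens. Its C8 is the central carbon, with a double bond to C3 and a double bond to O7. C8 has nothing else on it. The second partner is `CN(C)[C:4](=O)[NH:2]N`. Here N2 is the nitrogen that reacts. N2 carries a hydrogen, a second nitrogen with its two hydrogens, and C4. C4 is a carbonyl carbon, and it also bears a dimethylamino group. So C4 sits between two nitrogens and an oxygen. Neither partner has a ring as drawn, and nothing is charged.

Now the product, `CN(C)[C:4](=O)[CH2:3][C:8](=[O:7])[NH:2]N`. I compare it atom by atom. C4 now hangs on C3. N2 now hangs on C8. O7 stays on C8, and the second nitrogen stays on N2. So C3-C4 forms, N2-C8 forms and N2-C4 breaks. Two bonds form and one breaks. C3-C8 drops to a single bond. The ketene's two carbons end up between C4 and N2, and the two carbonyl groups stand on either side of C3. The transition state has a ring of four of the five labelled atoms: N2, C8, C3 and C4. C8-O7 lies outside it.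

What would one guess from this alone? From the structures the forecaster reasoned that C8 would be strongly electrophilic. It thought N2 would still be a reasonable nucleophile. It expected N2-C8 to change before C3-C4. C3 should then build up enolate-like character and reach back for C4. The forecaster reasoned that the dimethylamino group would make C4 a sluggish electrophile. That should slow the second part of the change. The forecaster argued that the whole rearrangement would have to squeeze through a four-centre geometry. The barrier should then stand above those of simple ketene additions. It pictured a central transition state on a path in two stages.

I commit to testing all of that along the path. The level is B3LYP-D3(BJ)/def2-SVP in the gas phase and the energies are given in electronic energy, unless something else is named; a barrier is counted from the complex of the two partners. Bond orders are Wiberg bond orders in the IAO basis and charges are IAO charges. I watch three bonds around the ring: C3-C4, N2-C8 and N2-C4. I begin at the near end of the stretch where they change. 1% into the stretch of the path in which the bonds change, the electronic energy at B3LYP-D3(BJ)/def2-SVP in the gas phase stands at 7.0 kcal/mol above the complex of the two partners; C3-C4 is 2.98 Å long (bond order 0.00), N2-C8 is 2.32 Å long (0.12), N2-C4 is 1.40 Å long (1.07).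

Next I go to the top of the climb. Where does the transition state lie? The transition state comes at 62% of the stretch of the path in which the bonds change. What do the same three bonds look like there? 62% into the stretch of the path in which the bonds change, the electronic energy at B3LYP-D3(BJ)/def2-SVP in the gas phase stands at 39.6 kcal/mol above the complex of the two partners; C3-C4 is 2.08 Å long (bond order 0.43), N2-C8 is 1.53 Å long (0.81), N2-C4 is 1.78 Å long (0.54). The blind forecast that the transition state would be central holds: judged by how far the bond changes have come, the transition state is central.

I write down the height of that point. The calculation gives a barrier of 39.6 kcal/mol in electronic energy above the complex of the two partners at B3LYP-D3(BJ)/def2-SVP in the gas phase. Beside it stands a barrier of 42.5 kcal/mol in electronic energy above the complex of the two partners at ωB97M-V/def2-TZVP//B3LYP-D3(BJ)/def2-SVP in the gas phase. The blind forecast of 33.0 kcal/mol for the barrier in electronic energy above the complex of the two partners at B3LYP-D3(BJ)/def2-SVP in the gas phase came out 6.6 kcal/mol too low.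

Now the shape of the path. The blind forecast that the path would run in two stages does not hold: the path runs in one stage. And the sequence of the two new bonds? The forecast that N2-C8 would change before C3-C4 along the path has the numbers leaning in its favour: they put N2-C8 ahead, though not by enough on every measure for a firm call.

I go on past the top and look at the same three bonds once more. 76% into the stretch of the path in which the bonds change, the electronic energy at B3LYP-D3(BJ)/def2-SVP in the gas phase stands at 29.4 kcal/mol above the complex of the two partners; C3-C4 is 1.85 Å long (bond order 0.73), N2-C8 is 1.47 Å long (0.93), N2-C4 is 1.99 Å long (0.28). At 76% of that stretch the path is not yet at its end: the energy there lies 59.7 kcal/mol above the minimum at the product end of the path. The step as a whole shows a reaction energy of -30.3 kcal/mol in electronic energy between the minima at the two ends of the path at B3LYP-D3(BJ)/def2-SVP in the gas phase.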